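In `C=[CH:5][CH:4](C)[C:2](=[O:9])[NH:1]C>>C[CH:4]=[C:2]=[O:9].C=[CH:5][NH:1]C`, a methyl group and a vinyl group sit on C4, next to the amide carbon C2, and a methyl group and a hydrogen sit on the amide nitrogen N1. This step is classed by the bonds that change in it: a carbon-nitrogen bond forms, a carbon-carbon bond breaks, a carbon-nitrogen bond breaks and a carbon-carbon single bond becomes a double bond; the other members are steps that start from one molecule, taken from two public data sets and computed anew, that share this pattern. Membership goes by the changing bonds and by which of them share an atom, not by what else the molecule bears; the largest member has 10 non-hydrogen atoms. The reactant is a single open-chain molecule, a secondary amide in which C2 carries the carbonyl oxygen O9, N1 and C4. C4 also bears one hydrogen, and C5, the inner carbon of the vinyl group, bears one hydrogen and the terminal methylene. N1-C5 forms between two atoms that stand three bonds apart in the reactant, through C2 and C4. The C4-C5 bond breaks, and the amide bond N1-C2 breaks in the same step. At the saddle point N1, C2, C4 and C5 make up a ring of four atoms, and O9 lies outside it. C4-C2 rises to a double bond, and the new ketene has C2 bearing only C4 and O9, with C4 bearing its methyl group and its hydrogen. The other product is a vinylamine, in which C5 now bears N1 in place of C4, and N1 bears its methyl group and its hydrogen. Electronic energies in the gas phase, barriers from the minimum at the reactant end of the path; both levels on geometries from B3LYP-D3(BJ)/def2-SVP. At B3LYP/def2-SVP this step's barrier is 86.8 kcal/mol, at B3LYP-D3(BJ)/def2-SVP 85.8 kcal/mol: a move by -1.0 kcal/mol. Eight of ten of the 419 steps of its class computed alike show a move between -1.5 kcal/mol and +0.1 kcal/mol, with a median of -0.5 kcal/mol: this step lies inside that span. The class's median move is small, -0.5 kcal/mol, so it is the allowance that counts; for a next step computed alike expect the barrier at B3LYP-D3(BJ)/def2-SVP within 1.0 kcal/mol of its barrier at B3LYP/def2-SVP plus the class's median: of the steps counted, eight of ten or more bear that out. Taken as it is, this step's barrier at B3LYP/def2-SVP misses the one at B3LYP-D3(BJ)/def2-SVP by 1.0 kcal/mol; once the median is added the distance is 0.5 kcal/mol (the sum: 86.3 kcal/mol): within the allowance. The 419 steps counted include this step.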